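`CCC[CH2:5][OH:6].C/[N:3]=[CH:7]/CC(F)F`

Two bonds have to be made, H5-C7 and H6-N3, and two have to be broken, H5-C5 and O6-H6. Drawn with its labels, the reaction is `CCC[CH2:5][OH:6].C/[N:3]=[CH:7]/CC(F)F>>CCC[CH:5]=[O:6].C[NH:3][CH2:7]CC(F)F`.

The step drawn here, read from left to right, is an uncatalysed transfer of two hydrogens from an alcohol to an imine.

Read the left side atom by atom. In the alcohol `CCC[CH2:5][OH:6]`, C5 is the end carbon of a chain of four carbons; it carries O6 and H5, and O6 carries H6. In the imine `C/[N:3]=[CH:7]/CC(F)F`, N3 bears a methyl group and a double bond to C7, and C7 carries a methylene group, which is joined to a carbon with two fluorines. On the right, `CCC[CH:5]=[O:6]` has a carbon-oxygen double bond at C5, and in `C[NH:3][CH2:7]CC(F)F` N3 is bonded to the former H6 and C7 to the former H5. So H6 moves from O6 to N3, H5 moves from C5 to C7, C5-O6 rises to a double bond, and C7-N3 drops to a single bond.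

Two conventions apply to what comes. Here the level is B3LYP-D3(BJ)/def2-SVP in the gas phase, energies are told in electronic energy and a barrier is measured from the complex of the two partners, save where something else is named. Further, by bond order is meant the Wiberg bond order in the IAO basis.

What is open now is how the four bonds stand along the path. The atoms to look at are H6, between O6 and N3, and H5, between C5 and C7. Where do these two hydrogens stand on the climb?

24% of the way along the stretch of the path in which the bonds change, the electronic energy at B3LYP-D3(BJ)/def2-SVP in the gas phase lies 21.0 kcal/mol above the complex of the two partners; H5-C7 measures 1.74 Å (bond order 0.10), H6-N3 measures 1.49 Å (0.21), H5-C5 measures 1.12 Å (0.83), O6-H6 measures 1.01 Å (0.67).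

Where does the transition state lie?

The transition state is reached at 46% of the stretch of the path in which the bonds change. The path has a single stage.

How high is the transition state above the complex of the alcohol and the imine? The climb comes out as a 31.3 kcal/mol barrier at B3LYP-D3(BJ)/def2-SVP in the gas phase, in electronic energy, above the complex of the two partners. Beside it stands a 36.7 kcal/mol barrier at ωB97M-V/def2-TZVP//B3LYP-D3(BJ)/def2-SVP in the gas phase, in electronic energy, above the complex of the two partners.

And how far have H5-C7, H6-N3, H5-C5 and O6-H6 come at that point?

Early or late is judged here by the bond orders: on average the four forming and breaking bonds have come 49% of their way at the transition state (early under 40%, late over 60%), which makes it central; the place on the way, in per cent of the stretch, is a second measure.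

How do H5-C7 and H6-N3 stand on the other side of the transition state?

77% of the way along the stretch of the path in which the bonds change, the electronic energy at B3LYP-D3(BJ)/def2-SVP in the gas phase lies 15.1 kcal/mol above the complex of the two partners; H5-C7 measures 1.14 Å (bond order 0.80), H6-N3 measures 1.02 Å (0.80), H5-C5 measures 1.72 Å (0.12), O6-H6 measures 1.61 Å (0.10).

At 77% of that stretch the path is not yet at its end: the energy there lies 17.4 kcal/mol above the minimum at the product end of the path. The calculation gives a -2.3 kcal/mol reaction energy at B3LYP-D3(BJ)/def2-SVP in the gas phase, in electronic energy, between the minima at the two ends of the path.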